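`C1CC[S:2]C1.C[CH:1](C)[F:6]`

The carbon C1 of `C[CH:1](C)[F:6]` carries two methyl groups, a hydrogen and the fluorine F6. The sulfide `C1CC[S:2]C1` is a saturated ring of five atoms, four carbons and one sulfur. Its sulfur, S2, has a methylene group on either side. The reaction as drawn is `C1CC[S:2]C1.C[CH:1](C)[F:6]>>C[CH:1](C)[S+:2]1CCCC1.[F-:6]`. As drawn, from left to right, this step is a bimolecular alkylation of a sulfide by an alkyl halide to a sulfonium salt. The new bond S2-C1 forms and C1-F6 breaks. On the right-hand side C1 keeps its two methyl groups and its hydrogen, S2 keeps its ring and carries a formal positive charge, and F6 stands alone as a fluoride anion.

From these structures one would expect a single displacement through one transition state, with no intermediate. The forecaster expected the sulfur to be a weak nucleophile and the two methyl groups to hamper its attack at C1. Fluoride should be a poor leaving group, since the carbon-fluorine bond would be strong. The forecaster expected S2-C1 to change before C1-F6 because the fluoride would leave reluctantly. Separating charge from two neutral partners should cost energy, so the transition state should lie late and resemble the product side. The forecaster judged the barrier from all these burdens at once.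

What follows is electronic energy at B3LYP-D3(BJ)/ma-def2-SVP (with p functions on hydrogen) in a conductor-like polarizable continuum model of acetonitrile wherever nothing else is named, with each barrier counted from the complex of the two partners; the geometries were optimised in that medium too. The charges are IAO charges and the bond orders are of Wiberg's kind, in the IAO basis. Along the path the two bonds to watch are S2-C1 and C1-F6. 2% into the stretch of the path in which the bonds change, the electronic energy at B3LYP-D3(BJ)/ma-def2-SVP (with p functions on hydrogen) in a conductor-like polarizable continuum model of acetonitrile stands at 11.8 kcal/mol above the complex of the two partners; S2-C1 is 2.93 Å long (bond order 0.03), C1-F6 is 1.55 Å long (0.74). Where does the transition state lie? The transition state comes at 55% of the stretch of the path in which the bonds change. What do S2-C1 and C1-F6 look like at that point? 55% into the stretch of the path in which the bonds change, the electronic energy at B3LYP-D3(BJ)/ma-def2-SVP (with p functions on hydrogen) in a conductor-like polarizable continuum model of acetonitrile stands at 31.7 kcal/mol above the complex of the two partners; S2-C1 is 2.48 Å long (bond order 0.41), C1-F6 is 2.15 Å long (0.24). At the transition state, C1-F6 is further along than S2-C1. How high is the climb to this saddle point? The calculation finds a barrier in electronic energy above the complex of the two partners at ωB97M-V/def2-TZVP//B3LYP-D3(BJ)/ma-def2-SVP (with p functions on hydrogen) in a conductor-like polarizable continuum model of acetonitrile that comes to 40.2 kcal/mol. Beside it stands a barrier in electronic energy above the complex of the two partners at B3LYP-D3(BJ)/ma-def2-SVP (with p functions on hydrogen) in a conductor-like polarizable continuum model of acetonitrile that comes to 31.7 kcal/mol. The blind forecast of 32.0 kcal/mol for the barrier in electronic energy above the complex of the two partners at B3LYP-D3(BJ)/ma-def2-SVP (with p functions on hydrogen) in a conductor-like polarizable continuum model of acetonitrile was 0.3 kcal/mol too high, which counts as a hit. On the place of the saddle point, the blind forecast that the transition state would be late does not hold: the two forming and breaking bonds have made 59% of their change in bond order at the transition state, on average: by that measure (under 40% early, over 60% late) it is central; where it lies on the way, in per cent of the stretch, is another measure.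

Do S2-C1 and C1-F6 change together or one after the other? C1-F6 is half changed at 37% of the stretch of the path in which the bonds change; S2-C1 is half changed at 60% of that stretch. Concerning the sequence, the blind forecast that S2-C1 would change before C1-F6 along the path has the numbers leaning against it: they put C1-F6 ahead, though not by enough on every measure for a firm call. How many stages does the path have? The forecast that the path would run in one stage holds: the path has a single stage. At 55% of the stretch of the path in which the bonds change the path is not yet at its end: the energy there lies 19.8 kcal/mol above the minimum at the product end of the path. The calculation gives a reaction energy of 11.9 kcal/mol in electronic energy between the minima at the two ends of the path at B3LYP-D3(BJ)/ma-def2-SVP (with p functions on hydrogen) in a conductor-like polarizable continuum model of acetonitrile.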